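Let us begin with what the two paths share, and you will see that it is nearly everything. Both start from the diene `FC(F)(F)/[CH:3]=[CH:2]/[CH:6]=[CH2:9]` and the alkene `N#C/[CH:8]=[CH:7]/C#N`. The diene carries a trifluoromethyl group on C3 and ends in a methylene carbon, C9. The alkene carries one cyano group on C7 and one on C8, on opposite sides of its double bond. Which bonds have to change? Read them off the drawing. C9-C8 forms and C3-C7 forms. C6-C2 rises to a double bond. C9-C6 drops to a single bond, C2-C3 drops to a single bond and C8-C7 drops to a single bond. At the saddle point the reacting atoms form a ring of six atoms, on either path.

Where, then, is the fork? It lies in the product alone. Path 1 ends at `N#C[C@H:7]1[C@H:8](C#N)[CH2:9][CH:6]=[CH:2][C@@H:3]1C(F)(F)F` and path 2 at `N#C[C@H:7]1[C@H:8](C#N)[CH2:9][CH:6]=[CH:2][C@H:3]1C(F)(F)F`. Compare the two drawings and you find the same connectivity and the same configuration at C7 and C8. What differs is the configuration at C3, the carbon with the trifluoromethyl group. You have two diastereomers from one pair of molecules.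

That leaves you with several open questions. How far have the two new bonds come at each saddle point? Do they keep pace with each other? How high is each barrier, and does either product lie below the other?

Take the bonds to begin with, and note that the bond orders are of Wiberg's kind, in the IAO basis, at B3LYP-D3(BJ)/def2-SVP. On the position of the saddle point, the transition state is early in both paths. Set side by side, the two paths are about the same in the mean share of their change in bond order that the two forming bonds have made, the share of its change in bond order that C9-C8 has made and the share of its change in bond order that C3-C7 has made, all at the transition state. Is there anything that tells the two saddle points apart? Look at how evenly the six changes are spread: the synchronicity at the transition state of path 1, 0.93, is smaller than that at the transition state of path 2, 0.99. For the two new bonds themselves, at the transition state of path 2, C9-C8 and C3-C7 are about equally far along.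

Now the energies, and a word on the convention before any of them: what follows is electronic energy at ωB97M-V/def2-TZVP on geometries from B3LYP-D3(BJ)/def2-SVP in the gas phase wherever nothing else is named, with each barrier counted from the separated molecules. What of the products? Here the calculation finds that the reaction energy in electronic energy between the separate, relaxed molecules of the two sides at ωB97M-V/def2-TZVP//B3LYP-D3(BJ)/def2-SVP in the gas phase on path 2, -46.7 kcal/mol, is lower than that on path 1, -45.3 kcal/mol. And the barriers, counted from the common zero? In the computed profile, the barrier in electronic energy above the separated molecules at ωB97M-V/def2-TZVP//B3LYP-D3(BJ)/def2-SVP in the gas phase on path 1, 18.5 kcal/mol, and that on path 2, 18.4 kcal/mol, are about the same. Does the geometry's own level tell you something else? There, the barrier in electronic energy above the separated molecules at B3LYP-D3(BJ)/def2-SVP in the gas phase on path 1, 12.3 kcal/mol, and that on path 2, 12.0 kcal/mol, are about the same.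

What is the gap between the two barriers, put as one number? You find that the barrier in electronic energy above the separated molecules at ωB97M-V/def2-TZVP//B3LYP-D3(BJ)/def2-SVP in the gas phase of path 2 and that of path 1 lie 0.1 kcal/mol apart, which counts as about the same. The verdict comes straight from the computed barriers: path 2 and path 1 lie too close to name a winner.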